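The 3-chlorophenyl member is drawn as `C[CH2:5][OH:3].Clc1cccc(C[CH:7]=[O:1])c1>>C[CH:5]=[O:3].Clc1cccc(C[CH2:7][OH:1])c1`, and the 1,3-dioxolan-2-yl member as `C[CH2:5][OH:3].C1COC(C[CH:7]=[O:1])O1>>C[CH:5]=[O:3].C1COC(C[CH2:7][OH:1])O1`. Each of the two reactions drawn here, read from left to right, is an uncatalysed transfer of two hydrogens from an alcohol to a carbonyl group. The one change between the two structures lies in the aldehyde: the 3-chlorophenyl member carries a benzene ring with a chlorine atom meta to the side chain, and the 1,3-dioxolan-2-yl member carries a five-membered ring of three carbons and two oxygens, with both oxygens bonded to the ring carbon that holds the side chain. In each member that group is bonded to a methylene carbon, and the methylene carbon is bonded to C7, the carbonyl carbon; the group thus sits beyond the atom next to C7, its attaching atom two bonds from C7. O1 is the carbonyl oxygen. The partner in both reactions is ethanol, with C5 its oxygen-bearing carbon, O3 its hydroxyl oxygen, H5 a hydrogen on C5 and H3 the hydrogen on O3. Two bonds form and two break: H5-C5 breaks and H5-C7 forms, and O3-H3 breaks and H3-O1 forms. C5-O3 rises to a double bond and C7-O1 drops to a single bond. Ethanol becomes acetaldehyde, and each aldehyde becomes a primary alcohol that keeps its own group, with C7 a methylene carbon bearing the hydroxyl group of O1 and the former H3. The two barriers have the same kind of zero: the separated molecules; each structure is the one optimised at B3LYP-D3(BJ)/def2-SVP, whatever the level of its energy; which barrier is the lower is said only for gaps over 1.0 kcal/mol; the kind of energy and the medium stay the same throughout: electronic energy, in the gas phase. At B3LYP/def2-SVP, the 3-chlorophenyl member has a barrier of 23.3 kcal/mol and the 1,3-dioxolan-2-yl member one of 21.9 kcal/mol; the gap is 1.4 kcal/mol, and the lower barrier is the 1,3-dioxolan-2-yl member's. For the 3-chlorophenyl member the barrier at B3LYP-D3(BJ)/def2-SVP is 17.1 kcal/mol, for the 1,3-dioxolan-2-yl member it is 17.1 kcal/mol, alike to the tenth and so too close to call. The change from B3LYP/def2-SVP to B3LYP-D3(BJ)/def2-SVP moves the 3-chlorophenyl member's barrier by -6.2 kcal/mol and the 1,3-dioxolan-2-yl member's by -4.8 kcal/mol; taken as the 1,3-dioxolan-2-yl member's barrier less the 3-chlorophenyl member's, the gap is -1.4 kcal/mol at B3LYP/def2-SVP and 0.0 kcal/mol at B3LYP-D3(BJ)/def2-SVP, a move of 1.4 kcal/mol. With 250 pairs of 226 reactions of this class counted, a gap moves by 0.6 kcal/mol in the median where a barrier moves by 5.2 kcal/mol (sizes alone), and by 1.2 kcal/mol or less in eight pairs of ten; 144 of the pairs have a gap that is called at B3LYP/def2-SVP: at B3LYP-D3(BJ)/def2-SVP the order is kept in 111 of these, turned round in none and too close to call in 33; this pair is among those counted. As for a further pair of this class, the estimate of the gap at B3LYP-D3(BJ)/def2-SVP is the gap at B3LYP/def2-SVP, to within 1.2 kcal/mol in eight cases of ten; the barriers themselves move at least twice as far: 5.2 kcal/mol in the median against 0.6 kcal/mol; the 1.2 kcal/mol comes from the spread of the gaps' moves and says nothing of the error of either level. This pair's gap moves by 1.4 kcal/mol, beyond the allowance of 1.2 kcal/mol; the 1,3-dioxolan-2-yl member has the lower barrier at B3LYP/def2-SVP; at B3LYP-D3(BJ)/def2-SVP the two are too close to call.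

How often such an estimate holds was counted on some computed cases of the class; for further cases it may hold less often.

With the geometries unchanged, a better level, ωB97M-V/def2-TZVP, gives barriers of 26.4 kcal/mol for the 1,3-dioxolan-2-yl member and 26.6 kcal/mol for the 3-chlorophenyl member.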